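At the reactant end of the path two molecules lie side by side with every bond as drawn. One is `[CH:8]#[N+:5][NH-:3]`, a chain of three heavy atoms in which C8 is joined to N5 and N5 to N3; N5 carries the formal positive charge and N3 the formal negative one. The other is `CCC[CH:6]=[CH2:7]`, an alkene whose methylene end is C7 and whose inner carbon C6 bears the propyl chain.

What has to happen to reach `CCC[C@@H:6]1[NH:3][N:5]=[CH:8][CH2:7]1`? The product is a ring of five atoms, so both ends of the three-atom chain must be tied to the two alkene carbons. C8-C7 forms, and N3-C6 forms. Within the partners, C8-N5 drops to a double bond and C7-C6 drops to a single bond. The reacting atoms form a ring of five atoms at the transition state, and C6 becomes a stereocentre that holds the propyl chain and the new bond to nitrogen.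

Three things are open. How high is the climb? Where on the path does its top lie? And do the bond changes come in one stage or in several?

Two conventions are needed for what comes next. On energies, unless something else is named, an energy here is an electronic energy at B3LYP-D3(BJ)/def2-SVP in the gas phase, and a barrier is counted from the complex of the two partners. On bonding, the bond orders are of Wiberg's kind, in the IAO basis.

Where do the four end atoms stand near the start of the stretch, and what has been paid there? In the calculation, at 3% of the stretch of the path in which the bonds change the electronic energy at B3LYP-D3(BJ)/def2-SVP in the gas phase is 6.2 kcal/mol above the complex of the two partners, with C8-C7 at 2.69 Å (bond order 0.06), N3-C6 at 2.72 Å (0.06).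

The next thing to look for is the top of the profile. According to the computed path, the transition state lies at 33% of the stretch of the path in which the bonds change. At that place the two gaps and the energy can be inspected again: at 33% of the stretch of the path in which the bonds change the electronic energy at B3LYP-D3(BJ)/def2-SVP in the gas phase is 10.3 kcal/mol above the complex of the two partners, with C8-C7 at 2.28 Å (bond order 0.28), N3-C6 at 2.46 Å (0.21). Is that position close to the reactant side or to the product side in terms of bonding? Judged by how far the bond changes have come, the transition state is early.

How high is the top, then? The path's own profile gives a barrier of 10.3 kcal/mol in electronic energy above the complex of the two partners at B3LYP-D3(BJ)/def2-SVP in the gas phase. An energy evaluated on the same geometries with the second functional yields a barrier of 12.2 kcal/mol in electronic energy above the complex of the two partners at ωB97M-V/def2-TZVP//B3LYP-D3(BJ)/def2-SVP in the gas phase.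

Now the question of stages. Each new bond has a point at which its change can be located. For the carbon-carbon contact, C8-C7 reaches half of its change at 47% of the stretch of the path in which the bonds change. For the nitrogen-carbon contact, N3-C6 reaches half of its change at 56% of that stretch. On the shape of the whole course, along the path the bonds change in one stage.

What remains is the product side of the summit, where the ring is closing and the energy is to be read against the starting complex. The place to look is again the pair of contacts at the ends of the three-atom chain: at 75% of the stretch of the path in which the bonds change the electronic energy at B3LYP-D3(BJ)/def2-SVP in the gas phase is 19.1 kcal/mol below the complex of the two partners, with C8-C7 at 1.69 Å (bond order 0.89), N3-C6 at 2.06 Å (0.70).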